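`Cl[C:11](=[CH2:4])/[CH:6]=[CH:2]\[CH:10]=[CH:9]/[CH2:1]c1ccccc1`

A phenyl ring sits on C1 and a chlorine on C11, the carbon next to the terminal methylene C4, in the reaction `Cl[C:11](=[CH2:4])/[CH:6]=[CH:2]\[CH:10]=[CH:9]/[CH2:1]c1ccccc1>>Cl/[C:11]([CH3:4])=[CH:6]/[CH:2]=[CH:10]\[CH:9]=[CH:1]\c1ccccc1`. As drawn, from left to right, this step is a [1,7]-sigmatropic hydrogen shift.

What is the reactant? It is `[CH2:4]=[C:11](Cl)/[CH:6]=[CH:2]\[CH:10]=[CH:9]/[CH2:1]c1ccccc1`, an open chain of seven carbons that runs C4, C11, C6, C2, C10, C9, C1 and ends in the phenyl ring. Three double bonds stand in an unbroken conjugated row along it: C11-C4, C2-C6 and C9-C10. The two inner ones, C2-C6 and C9-C10, are drawn cis. C1 is the one saturated carbon of the chain, a methylene that holds H1, a second hydrogen and the phenyl ring. C4 is the opposite end, bearing two hydrogens and double-bonded to C11, which holds the chlorine.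

Which bonds to hydrogen change? The H1-C1 bond breaks, and at the opposite end of the chain the new H1-C4 bond forms.

What happens along the carbon chain? All seven carbons stay in the same order, and the double bonds change places. C11-C4 drops to a single bond, C2-C6 drops to a single bond, and C9-C10 drops to a single bond. C6-C11 rises to a double bond, C10-C2 rises to a double bond, and C1-C9 rises to a double bond.

What is new in the product? It is `[CH3:4]\[C:11](Cl)=[CH:6]/[CH:2]=[CH:10]\[CH:9]=[CH:1]\c1ccccc1`. C4 is now a methyl group on C11, which keeps the chlorine, and C1 now bears one hydrogen and the phenyl ring, with which the new double bond C1-C9 stands conjugated. Across that bond the phenyl ring and C10 are drawn trans.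

Electronic energies in the gas phase, barriers from the reactant at its lowest located minimum; both levels on geometries from B3LYP-D3(BJ)/def2-SVP. Between B3LYP-D3(BJ)/def2-SVP and B3LYP-D3(BJ)/def2-TZVP this step's barrier moves by +1.4 kcal/mol: from 15.0 kcal/mol to 16.4 kcal/mol. Eight of ten of the 151 steps of its class computed alike show a move between +1.8 kcal/mol and +2.7 kcal/mol, with a median of +2.1 kcal/mol: this step lies under the lower end of that span. Add the class's median to a barrier at B3LYP-D3(BJ)/def2-SVP: in eight of ten or more of these steps the sum lay within 0.6 kcal/mol of the barrier at B3LYP-D3(BJ)/def2-TZVP; on a next step of the class allow for as much. Held against this step: the sum, 17.1 kcal/mol, lies 0.7 kcal/mol from the barrier at B3LYP-D3(BJ)/def2-TZVP, 16.4 kcal/mol: outside the allowance.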